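`COC(=O)C[C:1](=[CH2:4])[CH2:5][S@@:3](C)=[O:8]>>COC(=O)C[C:1]([CH2:4][O:8][S:3]C)=[CH2:5]`

`C[S@@:3]([CH2:5][C:1](F)=[CH2:4])=[O:8]>>C[S:3][O:8][CH2:4][C:1](F)=[CH2:5]`

Read from left to right, both reactions drawn here are of one class: each is a [2,3]-sigmatropic rearrangement of an allylic sulfoxide or selenoxide (the Mislow-Evans type).

The (methoxycarbonyl)methyl member and the fluoro member share one reacting skeleton: an allyl chain of C4, C1 and C5, with C1 doubly bonded to the terminal methylene C4 and singly bonded to the methylene C5, and C5 attached to the sulfur S3. S3 carries a methyl group and the oxygen O8, which makes each reactant an allylic methyl sulfoxide. In the same step of each reaction, the C4-O8 bond forms and the C5-S3 bond breaks. C1-C5 rises to a double bond, C4-C1 drops to a single bond, and S3-O8 drops to a single bond. The atoms S3, O8, C4, C1 and C5 make up the ring of five atoms at the transition state. The one change between the reactions is the group on C1: the (methoxycarbonyl)methyl member bears there a methylene linked to a methyl ester carbonyl, and the fluoro member bears a fluorine atom. C1 itself forms and breaks neither of the drawn bonds, and it stands directly next to C4 and C5, the two carbon atoms that do. Each product is an allylic sulfenate: O8 links C4 to S3, S3 keeps its methyl group, and C5 is the new terminal methylene on C1, which retains the group of its member.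

The zero of both barriers is the reactant at its lowest located minimum; which barrier is the lower is said only for gaps over 1.0 kcal/mol; both kinds of energy are asked on one set of geometries, optimised at B3LYP-D3(BJ)/def2-SVP, with the harmonic frequencies from there; all barriers here come from one level, B3LYP-D3(BJ)/def2-SVP, in the gas phase; a free energy here means 298.15 K and an ideal gas at 1 atm for every molecule.

In electronic energy, the (methoxycarbonyl)methyl member has a barrier of 15.8 kcal/mol and the fluoro member one of 14.4 kcal/mol: the two lie 1.4 kcal/mol apart, and the fluoro member has the lower barrier.

In free energy one finds a barrier of 16.2 kcal/mol for the (methoxycarbonyl)methyl member and of 14.6 kcal/mol for the fluoro member, a gap of 1.6 kcal/mol with the fluoro member as the lower.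

Going from electronic energy to free energy, the barrier of the (methoxycarbonyl)methyl member moves by +0.4 kcal/mol, that of the fluoro member by +0.2 kcal/mol; the gap, the fluoro member's barrier less the (methoxycarbonyl)methyl member's, goes from -1.4 kcal/mol to -1.6 kcal/mol: a move of 0.2 kcal/mol.

Across 156 counted pairs of 125 reactions in this class, barriers move by 0.3 kcal/mol in the median, gaps by 0.4 kcal/mol, each taken without its sign; in eight of ten pairs the gap moves by 0.9 kcal/mol at most; where the gap is called in electronic energy, in 86 pairs, the order holds in free energy in 76, turns in none and is too close to call in 10; the count holds this pair too.

Should a further pair of this class come up, the gap in electronic energy carries over to free energy as it is, within 0.9 kcal/mol in eight cases of ten; against a gap's 0.4 kcal/mol, a barrier's own median move is 0.3 kcal/mol: no more; the 0.9 kcal/mol comes from the spread of the gaps' moves and holds nothing of the error of the harmonic treatment.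

For this pair the gap's move is 0.2 kcal/mol: within the 0.9 kcal/mol of eight in ten; the fluoro member has the lower barrier in electronic energy and in free energy alike: the order holds.

How often such an estimate holds was counted on some computed cases of the class; for further cases it may hold less often.

Outside that comparison, on the same geometries, the more reliable ωB97M-V/def2-TZVP gives electronic barriers of 29.9 kcal/mol for the (methoxycarbonyl)methyl member and 28.5 kcal/mol for the fluoro member.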